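The question is which bonds have to be made and broken in `CC(=O)[C:5]#[N+:7][O-:3].c1ccc([C:1]#[CH:8])nc1>>CC(=O)[c:5]1[n:7][o:3][c:1](-c2ccccn2)[cH:8]1`, and how the barrier of this step stands between two kinds of calculation.

The step drawn here, read from left to right, is a 1,3-dipolar cycloaddition of a nitrile oxide to an alkyne.

C5-C8 and O3-C1 have to be made, and as drawn no bond breaks outright. C5-N7, a triple bond in the nitrile oxide, drops to a double bond. C8-C1, the triple bond of the alkyne, also drops to a double bond.

The nitrile oxide `CC(=O)[C:5]#[N+:7][O-:3]` has a chain of three reacting atoms, C5, N7 and O3, with a formal positive charge on N7 and a formal negative charge on O3. C5 is the carbon end of that chain and bears an acetyl group, whose carbonyl carbon is bonded directly to C5. O3 is the oxygen end and bears nothing further. The alkyne `[CH:8]#[C:1]c1ccccn1` is terminal: C8 bears one hydrogen, and C1 bears a pyridine ring, attached through the ring carbon next to the ring nitrogen.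

Of the two ways in which the ends can pair up, the one drawn joins C5 to the hydrogen-bearing C8 and O3 to C1, the alkyne carbon that bears the pyridine ring. At the saddle point the reacting atoms C5, N7, O3, C1 and C8 form a ring of five atoms. The acetyl group and the pyridine ring take no part in the bond changes as drawn.

The new ring of the product `CC(=O)[c:5]1[cH:8][c:1](-c2ccccn2)[o:3][n:7]1` is an isoxazole, and the formal charges are gone: C5 now bears the acetyl group, C1 the pyridine ring and C8 its hydrogen.

The geometries come from B3LYP-D3(BJ)/def2-SVP; the barriers, electronic energies in the gas phase, count from the separated molecules. From M06-2X/def2-TZVP to ωB97M-V/def2-TZVP this step's barrier goes from 11.6 kcal/mol to 10.3 kcal/mol: by -1.3 kcal/mol. The 111 steps of its class computed alike show -2.9 kcal/mol in the median for that change, eight of ten between -3.8 kcal/mol and -1.5 kcal/mol: this step lies over the upper end of that span. Add the class's median to a barrier at M06-2X/def2-TZVP: in eight of ten or more of these steps the sum lay within 1.4 kcal/mol of the barrier at ωB97M-V/def2-TZVP; on a next step of the class allow for as much. For this step the sum is 8.7 kcal/mol and the barrier at ωB97M-V/def2-TZVP 10.3 kcal/mol: 1.6 kcal/mol apart, outside the allowance; with nothing added the two barriers lie 1.3 kcal/mol apart; this step is one of the 111 steps counted.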